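Question: for the step `C[C:6](C)=[N+:2]=[N-:1].Clc1cccc(C[C:5]#[CH:4])c1>>C[C:6]1(C)[N:2]=[N:1][CH:4]=[C:5]1Cc1cccc(Cl)c1`, which bonds change, where on the path does the transition state lie, and how high is the barrier?

The ring of atoms in which the bonds change has five members: C6, N2, N1, C4 and C5. As drawn, from left to right, this step is a 1,3-dipolar cycloaddition of a diazo compound to an alkyne. C6, N2 and N1 belong to `C[C:6](C)=[N+:2]=[N-:1]`, and C4 and C5 belong to `Clc1cccc(C[C:5]#[CH:4])c1`. In the diazo compound, C6 carries two methyl groups and is doubly bonded to N2, which bears a positive formal charge; N2 is also doubly bonded to N1, which bears a negative formal charge and stands at the end of the chain. In the alkyne, C4 and C5 are joined by a triple bond; C4 carries a hydrogen, and C5 carries the methylene group that links it to a benzene ring with chlorine in the meta position.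

The drawing fixes what has to change. Two bonds form, C6-C5 and N1-C4, and these close the ring. C6-N2 drops to a single bond. C5-C4, a triple bond in the alkyne, is drawn as a double bond in `C[C:6]1(C)[N:2]=[N:1][CH:4]=[C:5]1Cc1cccc(Cl)c1`. In the new ring, C6 keeps its two methyl groups, C5 keeps the methylene group and C4 keeps its hydrogen. N1 and N2 carry no formal charge in the drawn ring.

Along this path, energies are given in electronic energy at B3LYP-D3(BJ)/def2-SVP in the gas phase and a barrier is counted from the complex of the two partners, unless something else is named. For the changing bonds, the bond orders are of Wiberg's kind, in the IAO basis. Two pairs of atoms carry the new bonds, C6 with C5 and N1 with C4. For these two pairs, the point at 3% of the stretch of the path in which the bonds change has an electronic energy at B3LYP-D3(BJ)/def2-SVP in the gas phase of 11.2 kcal/mol above the complex of the two partners, with 2.69 Å for C6-C5 (bond order 0.06), 2.56 Å for N1-C4 (0.07).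

Where does the transition state lie? The transition state lies at 33% of the stretch of the path in which the bonds change. How high is the barrier at that point? The climb comes out as a barrier of 18.7 kcal/mol at B3LYP-D3(BJ)/def2-SVP in the gas phase, in electronic energy, above the complex of the two partners. Beside it stands a barrier of 19.4 kcal/mol at ωB97M-V/def2-TZVP//B3LYP-D3(BJ)/def2-SVP in the gas phase, in electronic energy, above the complex of the two partners. How far have the two forming bonds come at the transition state? Early or late is judged here by the bond orders: on average the two forming bonds have come 26% of their way at the transition state (early under 40%, late over 60%), which makes it early; the place on the way, in per cent of the stretch, is a second measure. The path runs in one stage.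

What lengths and bond orders do C6-C5 and N1-C4 reach on the product side of the transition state? The point at 99% of the stretch of the path in which the bonds change has an electronic energy at B3LYP-D3(BJ)/def2-SVP in the gas phase of 41.0 kcal/mol below the complex of the two partners, with 1.59 Å for C6-C5 (bond order 0.95), 1.55 Å for N1-C4 (1.01). At 99% of that stretch the path is not yet at its end: the energy there lies 7.4 kcal/mol above the minimum at the product end of the path. The step has a reaction energy of -48.4 kcal/mol at B3LYP-D3(BJ)/def2-SVP in the gas phase, in electronic energy, between the minima at the two ends of the path.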